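Butadiene and fluoroacetaldehyde can join by an exo path or an endo path: which path has the lower barrier, and by how much?

On the aldehyde `FC[CH:3]=[O:1]`, the carbonyl carbon C3 is double-bonded to O1 and bears one hydrogen and a fluoromethyl group. That group is the one substituent next to the reacting atoms, and its fluorine stands one carbon away from C3. O1 bears nothing further. The diene `[CH2:8]=[CH:5][CH:7]=[CH2:6]` carries no substituent at all: C8 and C6 are its methylene ends, and C5 and C7 are its inner carbons, each with one hydrogen.

The reaction as drawn is `[CH2:8]=[CH:5][CH:7]=[CH2:6].FC[CH:3]=[O:1]>>FC[C@@H:3]1[CH2:8][CH:5]=[CH:7][CH2:6][O:1]1`. Two bonds form. C8-C3 forms between a diene end and the carbonyl carbon, and C6-O1 forms between the other diene end and the oxygen. C3-O1 drops to a single bond. C8-C5 and C7-C6 drop to single bonds, and C5-C7 rises to a double bond. The product `FC[C@@H:3]1[CH2:8][CH:5]=[CH:7][CH2:6][O:1]1` is a six-membered ring of C3, C8, C5, C7, C6 and O1, with the fluoromethyl group on C3.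

The fork lies in the name alone. The exo path and the endo path make the same two bonds and lead to the same drawn product. They go by different names for the shape of the transition state, and the question comes down to those two structures.

The forecaster reasoned that the fluoromethyl group would be what tells the two paths apart. The forecaster reasoned that a saturated group would offer no pi system for extra overlap on the endo path. It argued that the polar carbon-fluorine bond would meet only repulsion there. The forecaster pictured the fluoromethyl group lying in open space on the exo path. The forecaster judged that the inductive pull of fluorine on the carbonyl would be felt equally on both paths. The forecaster expected that the exo path would have the lower barrier. The forecaster reasoned that a single substituent on the aldehyde would fix the width of the gap between the two paths.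

The setting, unless another is named: electronic energy, ωB97M-V/def2-TZVP//B3LYP-D3(BJ)/def2-SVP, the gas phase, with a barrier measured from the separated molecules. On the order of the two barriers, the blind forecast that the exo path would have the lower barrier does not hold: the barrier in electronic energy above the separated molecules at ωB97M-V/def2-TZVP//B3LYP-D3(BJ)/def2-SVP in the gas phase on the exo path, 24.0 kcal/mol, is higher than that on the endo path, 22.3 kcal/mol. The blind forecast of 1.5 kcal/mol for the gap by which the exo path would lie below the other, both barriers taken in electronic energy above the separated molecules at ωB97M-V/def2-TZVP//B3LYP-D3(BJ)/def2-SVP in the gas phase, came out 3.2 kcal/mol too large.

The endo path is favoured over the exo path, of the paths computed, and the barrier in electronic energy above the separated molecules at ωB97M-V/def2-TZVP//B3LYP-D3(BJ)/def2-SVP in the gas phase of the exo path lies 1.7 kcal/mol above that of the endo path.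

Next come the transition states themselves. On each path the reacting atoms form a ring of six atoms at the transition state, one carrying the name exo and the other the name endo. By bond order is meant the Wiberg bond order in the IAO basis, at B3LYP-D3(BJ)/def2-SVP. Where on the way from the separated molecules to the ring do the two saddle points stand? The transition state is central in both paths. How far have the two forming bonds come at those points? The two paths are about the same in the mean share of their change in bond order that the two forming bonds have made, the share of its change in bond order that C8-C3 has made, the share of its change in bond order that C6-O1 has made and the synchronicity, all at the transition state.

What of the far end of each path, where both arrive at the same drawn ring? The reaction energy in electronic energy between the separate, relaxed molecules of the two sides at ωB97M-V/def2-TZVP//B3LYP-D3(BJ)/def2-SVP in the gas phase on the endo path, -29.8 kcal/mol, and that on the exo path, -29.8 kcal/mol, are about the same.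

And the barriers at the level of the geometries themselves? The barrier in electronic energy above the separated molecules at B3LYP-D3(BJ)/def2-SVP in the gas phase on the endo path, 16.4 kcal/mol, is lower than that on the exo path, 18.1 kcal/mol.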